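How high is the barrier when a copper centre delivers its hydrogen to an alkene that it already holds? The answer begins with the drawing of the step: `[CuH:4]<-1(<-[P](C)(C)C)(<-[CH:1](CCN(c2c(cccc2Br)Br)C2=NCCN2)=[CH2:3]1)<-[P](C)(C)C>>[Cu:4](<-[P](C)(C)C)(<-[P](C)(C)C)[CH2:3][CH2:1]CCN(c1c(Br)cccc1Br)C1=NCCN1`

The step is an insertion of an alkene into a copper-hydrogen bond that leaves copper on the end carbon. An arrow in the drawing marks a ligand atom that lends electrons to the metal, and neighbouring carbons with arrows are held side-on as one unit. At the start, the metal is bonded to H4 and holds the alkene C1-C3 side-on. Within that alkene, C3 is the unsubstituted carbon and C1 carries the organic substituent. The ligands of Cu4 at the start include two trimethylphosphine ligands. The substituent on C1 is a chain ending in a tertiary nitrogen, which bears a phenyl ring with two bromines and a five-membered ring holding two further nitrogens. These groups appear unchanged in the end form, an alkyl copper with both phosphines still on the metal.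

Which atoms take part in the change? By the drawing, C1-H4 forms, and Cu4-H4 and Cu4-C1 break. The traveller is H4, and the alkene carbons receive the new arrangement around it.

The drawing leaves several matters open. Which carbon of the alkene takes H4, and what settled that choice? The direction of addition was set by the drawing and not chosen by the calculation, and the direction with Cu4 on C1 is not part of this account. Did the calculation test another site in the molecule? No other reactive group of the molecule was tested. Which spin state was used? The complex was computed as a singlet throughout.

The neural network potential OrbMol v2 provided geometries and energies; the potential was trained to reproduce ωB97M-V/def2-TZVPD, and geometries and energies carry a correction from a small network, which learned at that level from related steps but from none that leave copper on the end carbon.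

How does the shape change on the way to the saddle? The account starts with the metal and its hydrogen. Cu4-H4 passes from 1.60 Å in the first minimum to 1.62 Å in the transition state. The contact between the metal and the receiving carbon comes next. In the first minimum Cu4-C1 is 2.21 Å, at the saddle point 2.12 Å. The alkene itself also takes part. C1-C3 passes from 1.36 Å in the first minimum to 1.41 Å at the saddle point. The new bond then takes shape. At the saddle point C1-H4 stands at 1.68 Å. No bond lengths are given for the end, as too few were checked.

The energies complete the case.

The measure is gas-phase electronic energy, from the starting form. The path from the first minimum passes through a saddle point 9.7 kcal/mol above the start.

A single initial conformer stands behind the barrier. Counted from the start, the final form is 14.7 kcal/mol lower. The second minimum has an activation barrier of 24.4 kcal/mol for the way back. One caution belongs with all of these energies. The electronic energies contain no zero-point energy, while a hydrogen moves in this step.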